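How high is the barrier of this step, `C[C@H]1N[C@@H](C)CN(C1)[c:9]1[cH:4][cH:8]c(OC)c(NS(=O)(c2ccc(cc2)N2CCCC2=O)=O)c1.[CH3:2]>>C1CN(C(C1)=O)c1ccc(cc1)S(=O)(NC1C(OC)=[CH:8][C@@H:4]([CH3:2])[C:9](N2C[C@H](C)N[C@H](C)C2)C=1)=O`, and how long is the new bond at the saddle point?

On seeing these structures, the forecaster reasoned that the ring would have to begin paying for its aromatic stabilization before the new bond gave much back. It reasoned that this should give the step a real intrinsic barrier.

The drawing shows an attack of a small carbon radical on a ring carbon of a six-membered aromatic ring.

Let us read the drawing together and take the labels in turn. C2 is the methyl carbon. C4 is a ring carbon bearing one hydrogen, and its ring neighbours are C8, which also bears one hydrogen, and C9, which carries the piperazine nitrogen. C4-C2 is the bond that forms. In the product as drawn, C4-C9 and C8-C4 each drop to a single bond.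

Next the forecaster pictured the unpaired electron spread over C9, C8 and the ring carbon opposite C4. It expected two nitrogen lone pairs to stabilize the developing radical, the one at C9 most strongly. It judged that the methoxy group would add little directly. The forecaster assumed that the methyl radical would gain no polar help from such a ring. The forecaster reasoned that the nitrogen groups should act through spin delocalization. The forecaster concluded that the electronic barrier should lie near that of an unsubstituted ring, or slightly under it. Joining two species into one should then add an entropy penalty and a small zero-point increase on top. The forecaster expected an early transition state for a step that releases energy, with the methyl carbon far from C4.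

Now let us turn to the calculation. One convention comes before any numbers: gas-phase free energy (1 atm, 298 K, Grimme's treatment of low modes) is meant, measured from the separate molecules. Both energies and geometries were obtained with the neural network potential OrbMol v2.

For the whole step the calculation sets a -6.8 kcal/mol reaction energy between the separate, relaxed molecules of both sides. The transition state brings a barrier of 18.9 kcal/mol. The blind forecast of 17.5 kcal/mol for the barrier lies 1.4 kcal/mol under the calculated value. The barrier comes from one starting conformer.

Next, look at the ring bonds on either side of C4. The calculation finds C4-C9 of length 1.39 Å in the path's first minimum and C8-C4 measuring 1.39 Å at the path's reactant end. Those ring bonds show C4-C9 measuring 1.42 Å at the transition state and C8-C4 measuring 1.41 Å in the transition structure. Then come C4-C9 measuring 1.51 Å at the product end, C8-C4 measuring 1.50 Å at the path's product end and C4-C2 measuring 1.54 Å at the path's product end.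

Now we reach your second question, the forming bond. The computed structure has a C4-C2 distance of 2.20 Å at the saddle. The guess of 2.31 Å for C4-C2 is 0.11 Å longer than the calculated value. The potential imitates ωB97M-V with def2-TZVPD. To match DFT on like steps, the energy of the separated reactants was raised by four tenths of a kcal/mol.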